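One bond has to be made and one has to be broken in `[H]/N=[C:1](/C)[CH2:6]/[CH:7]=[CH:9]/C>>[H]/N=[C:1](/C)[C@H:9](C)[CH:7]=[CH2:6]`: C1-C9 forms and C6-C1 breaks. In the reactant `[H]/N=[C:1](/C)[CH2:6]/[CH:7]=[CH:9]/C`, C1 is the imine carbon: it carries a methyl group and a double bond to a nitrogen that bears one hydrogen, and its remaining single bond runs to the methylene carbon C6. C6 is attached to C7, and C7 is joined by a double bond to C9, which bears the second methyl group. In the product `[H]/N=[C:1](/C)[C@H:9](C)[CH:7]=[CH2:6]`, C9 carries C1, its methyl group, one hydrogen and C7, and the double bond stands between C7 and the terminal carbon C6. C6-C7 rises to a double bond and C7-C9 drops to a single bond in the same step. The imine group stays as drawn on both sides, and its carbon moves from one end of the three-carbon chain C6, C7, C9 to the other. At the transition state the calculation has the reacting atoms C1, C6, C7 and C9 in a ring of four atoms.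

Three questions stay open. How high is the barrier to this shift? Where along the path does the transition state lie? And do C1-C9 and C6-C1 change together or one after the other?

For the energies that come next, barriers are counted from the minimum at the reactant end of the path; unless something else is named they are given in electronic energy, in the gas phase, at B3LYP-D3(BJ)/def2-SVP. The charges are IAO charges and the bond orders are of Wiberg's kind, in the IAO basis. At each point of the path the atom to watch is C1, with its distances to C9 and to C6. In the calculation, at 1% of the stretch of the path in which the bonds change the electronic energy at B3LYP-D3(BJ)/def2-SVP in the gas phase is 32.7 kcal/mol above the minimum at the reactant end of the path, with C1-C9 at 2.59 Å (bond order 0.05), C6-C1 at 1.62 Å (0.90).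

The next place to look is the top of the path. For the position of this saddle point, the transition state lies at 50% of the stretch of the path in which the bonds change, and judged by how far the bond changes have come, the transition state is central. The climb to it comes out as a barrier of 75.9 kcal/mol in electronic energy above the minimum at the reactant end of the path at B3LYP-D3(BJ)/def2-SVP in the gas phase, next to a barrier of 81.4 kcal/mol in electronic energy above the minimum at the reactant end of the path at ωB97M-V/def2-TZVP//B3LYP-D3(BJ)/def2-SVP in the gas phase. Which of the two bonds moves ahead of the other? Along the path C1-C9 lags behind C6-C1. In figures, C6-C1 is half changed at 37% of the stretch of the path in which the bonds change, while C1-C9 is half changed at 64% of that stretch.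

Past the saddle point, the eye returns to C1 and the same two distances. At 75% of the stretch of the path in which the bonds change the electronic energy at B3LYP-D3(BJ)/def2-SVP in the gas phase is 59.2 kcal/mol above the minimum at the reactant end of the path, with C1-C9 at 1.90 Å (bond order 0.65), C6-C1 at 2.43 Å (0.10). The point at 75% of that stretch is not the path's end: its energy stands 56.8 kcal/mol above the minimum at the product end of the path. The calculation gives a reaction energy in electronic energy between the minima at the two ends of the path at B3LYP-D3(BJ)/def2-SVP in the gas phase that comes to 2.4 kcal/mol.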